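We begin with the ring of atoms in which the bonds change, and you find its members in the reaction as drawn: `CC(C)(C)[CH:1]=[N+:9]=[N-:7].FC(F)(F)[C:8]#[CH:3]>>CC(C)(C)[C@@H:1]1[N:9]=[N:7][C:8](C(F)(F)F)=[CH:3]1`. The step drawn here, read from left to right, is a 1,3-dipolar cycloaddition of a diazo compound to an alkyne. Which atoms make up that ring? At the saddle point the reacting atoms C1, N9, N7, C8 and C3 form a ring of five atoms.

Now take the two molecules in turn. The diazo compound `CC(C)(C)[CH:1]=[N+:9]=[N-:7]` holds a chain of three atoms: C1, N9 and N7. C1 carries one hydrogen and a tert-butyl group, and a double bond joins it to N9. N9 is the middle atom of the chain and has a formal positive charge. N7 is the end atom, with a formal negative charge and N9 as its one neighbour.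

What about the alkyne? In `[CH:3]#[C:8]C(F)(F)F` a triple bond joins C8 and C3. C8 carries the trifluoromethyl group, and C3 carries one hydrogen.

Which ends meet? You pair C1 with C3, and N7 with C8. Two bonds are new: C1-C3 forms and N7-C8 forms, in the same step. What happens to the bonds already there? C1-N9 drops to a single bond, and C3-C8 drops to a double bond. N9-N7 is drawn as a double bond on both sides of the arrow.

What is new in the product `CC(C)(C)[C@H:1]1[CH:3]=[C:8](C(F)(F)F)[N:7]=[N:9]1`? It holds a ring, closed through those two new bonds. C1 is now a stereocentre bearing its hydrogen and its tert-butyl group, C8 bears the trifluoromethyl group, C3 bears its hydrogen, and N9 and N7 carry no formal charge.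

In this class two molecules meet at the saddle point; level, geometries and harmonic frequencies: B3LYP-D3(BJ)/def2-SVP, gas phase; both barriers count from the separated molecules. Added here is the change in zero-point energy, the energy that a molecule's vibrations keep even at absolute zero. 5.2 kcal/mol in electronic energy, 6.1 kcal/mol with zero-point energy: a correction of +0.9 kcal/mol. 227 reactions of the class are counted: their median correction is +0.8 kcal/mol, and four of five run from +0.5 kcal/mol to +1.2 kcal/mol. Adding 0.8 kcal/mol to the electronic barrier of each of these reactions gave the one with zero-point energy to within 0.4 kcal/mol in at least four cases in five: the margin to keep. This reaction's own sum, 6.0 kcal/mol, misses the computed 6.1 kcal/mol by 0.1 kcal/mol: inside the margin.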